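Look at `C[C:7](=[C:1](O)O)/[CH:6]=[CH:4]/C>>C[C:7]1=[CH:6][CH:4](C)[C:1]1(O)O`: which bonds among C1, C4, C6 and C7 have to be made and broken? The steps of one class all share one pattern of changing bonds between the same elements; in this step a carbon-carbon bond forms, a carbon-carbon single bond becomes a double bond and two carbon-carbon double bonds become single bonds; the members are steps that start from one molecule, taken from a public data set and computed anew. In the steps of one class the same bonds change and the same ones share an atom; the members have at most 10 non-hydrogen atoms.

What do you have on the left? An open chain with two carbon-carbon double bonds, one between C1 and C7 and one between C6 and C4, joined through the single bond C7-C6. That makes it a diene, with C1 and C4 as the two ends of the diene unit. Where do the substituents sit? C1 bears two hydroxyl groups, C7 a methyl group, C6 a hydrogen, and C4 a hydrogen and a methyl group.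

Now, what has to happen to these four atoms? C1-C4 forms, a new bond between the two ends of the diene unit. C1-C7 drops to a single bond, C6-C4 drops to a single bond, and C7-C6 rises to a double bond. How many bonds form, then? One, and no bond breaks outright: the other three only change their order. At the saddle point the reacting atoms form a ring of four atoms.

And what is new in the product, `C[C:7]1=[CH:6][CH:4](C)[C:1]1(O)O`? A four-membered carbon ring, closed by C1-C4. C1 now carries its two hydroxyl groups on a carbon with four single bonds, C4 has four single bonds as well, and the ring's one double bond lies between C7 and C6.

The geometries come from B3LYP-D3(BJ)/def2-SVP; the barriers, electronic energies in the gas phase, count from the minimum at the reactant end of the path. The barrier of this step: 43.5 kcal/mol at B3LYP/def2-SVP; 42.6 kcal/mol at B3LYP-D3(BJ)/def2-SVP; the move, -0.9 kcal/mol. Of its class 388 steps are computed alike: for them that move has a median of -0.5 kcal/mol, and eight of ten lie between -1.2 kcal/mol and +0.1 kcal/mol: this step lies inside that span. In the median the class hardly moves, by -0.5 kcal/mol: what matters is the allowance; take the barrier at B3LYP/def2-SVP of a next step computed alike and add the median of its class; the barrier at B3LYP-D3(BJ)/def2-SVP should lie within 0.7 kcal/mol of that: eight of ten or more of the counted steps lay inside. Left as it stands, this step's 43.5 kcal/mol at B3LYP/def2-SVP lies 0.9 kcal/mol from its barrier at B3LYP-D3(BJ)/def2-SVP; with the median added the sum reads 43.0 kcal/mol and misses by 0.4 kcal/mol: within the allowance. This step is itself among the 388 steps counted.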